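`COC(=O)[C:7](C)=[N+:4]=[N-:5].C[C:6]#[C:2]C(F)(F)F`

What happens to the barrier of this cycloaddition when the group on C2 is changed from trifluoromethyl to methoxy?

Begin by reading the groups off the drawings. The trifluoromethyl member is `COC(=O)[C:7](C)=[N+:4]=[N-:5].C[C:6]#[C:2]C(F)(F)F>>COC(=O)[C@@:7]1(C)[N:4]=[N:5][C:2](C(F)(F)F)=[C:6]1C`, and the methoxy member is `COC(=O)[C:7](C)=[N+:4]=[N-:5].CO[C:2]#[C:6]C>>COC(=O)[C@@:7]1(C)[N:4]=[N:5][C:2](OC)=[C:6]1C`. C7 of the diazo ester carries a methyl group and the ester group. C6 of the alkyne carries a methyl group. C2 carries the group that varies, trifluoromethyl in one member and methoxy in the other. Two bonds form, C7-C6 and N5-C2, and the product has a ring of five atoms. The change therefore sits directly on an atom that gains a bond.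

The forecaster reasoned that the diazo ester would react through its filled orbital, with C7 as the nucleophilic end and N5 as the electrophilic end. It expected the trifluoromethyl group to pull electron density out of the triple bond and to steer C7 onto C6. The forecaster judged that the methoxy alkyne would be polarized against the required bonds, and it reasoned that the transition state would have to distort more. It expected the methoxy member to have the higher barrier by a clear gap.

What follows is electronic energy at ωB97M-V/def2-TZVP on geometries from B3LYP-D3(BJ)/def2-SVP in the gas phase, with each barrier counted from the separated molecules, wherever nothing else is named. On the order of the two members, the blind forecast that the trifluoromethyl member would have the lower barrier holds: the barrier in electronic energy above the separated molecules at ωB97M-V/def2-TZVP//B3LYP-D3(BJ)/def2-SVP in the gas phase for the methoxy member, 20.4 kcal/mol, is higher than that for the trifluoromethyl member, 15.3 kcal/mol. On the size of the gap, the blind forecast of 6.0 kcal/mol for the gap by which the trifluoromethyl member would lie below the other, both barriers taken in electronic energy above the separated molecules at ωB97M-V/def2-TZVP//B3LYP-D3(BJ)/def2-SVP in the gas phase, came out 0.9 kcal/mol too large, which counts as a hit. From one member to the other, the barrier in electronic energy above the separated molecules at ωB97M-V/def2-TZVP//B3LYP-D3(BJ)/def2-SVP in the gas phase of the methoxy member lies 5.1 kcal/mol above that of the trifluoromethyl member.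

Now look inside each transition state. For what comes next, by bond order is meant the Wiberg bond order in the IAO basis, by charge the IAO charge, at B3LYP-D3(BJ)/def2-SVP. The transition state is early in both members. The bond on the atom that carries the change is N5-C2. Here N5-C2 at the transition state of the trifluoromethyl member, 2.19 Å, is shorter than that bond at the transition state of the methoxy member, 2.28 Å. The other new bond is C7-C6, with C6 standing next to C2. At this bond, C7-C6 at the transition state of the trifluoromethyl member, 2.30 Å, is shorter than that bond at the transition state of the methoxy member, 2.34 Å. Within the methoxy member, C7-C6 and N5-C2 are about equally far along at the transition state of the methoxy member.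

Where does the step end? For the two products, the reaction energy in electronic energy between the separate, relaxed molecules of the two sides at ωB97M-V/def2-TZVP//B3LYP-D3(BJ)/def2-SVP in the gas phase for the methoxy member, -59.6 kcal/mol, is lower than that for the trifluoromethyl member, -50.8 kcal/mol. The level used for the geometries has its own pair of barriers: the barrier in electronic energy above the separated molecules at B3LYP-D3(BJ)/def2-SVP in the gas phase for the trifluoromethyl member, 11.8 kcal/mol, is lower than that for the methoxy member, 15.6 kcal/mol.

Now turn to the atoms themselves. On the dipole side, the charge on C7 at the transition state of the trifluoromethyl member, -0.02 e, and that at the transition state of the methoxy member, -0.01 e, are about the same, and the charge on N5 at the transition state of the methoxy member, -0.09 e, is more negative than that at the transition state of the trifluoromethyl member, -0.04 e. On the alkyne side, the charge on C2 at the transition state of the trifluoromethyl member, -0.15 e, is more negative than that at the transition state of the methoxy member, 0.08 e, and the charge on C6 at the transition state of the methoxy member, -0.14 e, is more negative than that at the transition state of the trifluoromethyl member, 0.00 e.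

Which charge goes along with the barrier in this pair?

In this pair the lower barrier in electronic energy above the separated molecules at ωB97M-V/def2-TZVP//B3LYP-D3(BJ)/def2-SVP in the gas phase goes with the less negative charge on C6 at the transition state.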